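Begin at the methyl group of `[NH:1]([C:5](=[O:2])c1[o:3]ccc1C)[c:6]1ncc(N2C(=O)c3c(C2=O)cccc3)cc1`, compound P. That methyl sits on a furan ring, and the ring carbon beside O3 carries the carbonyl carbon C5, with O2 on it; C5-N1 follows, and N1 bears H1 and C6 of a pyridine, whose far side holds a phthalimide. Now read `[C:12](=[O:13])([C:9]([NH:11][c:14]1nc(C)c[s:10]1)=[O:7])c1c[nH]c2ccccc21`, compound Q, from its indole end: the indole gives a ring carbon to the ketone carbon C12, with O13 on it; C12-C9 leads to the amide carbonyl, with O7 on C9; C9-N11 follows, and N11 bears H11 and C14 of a methyl thiazole, where C14 sits between S10 and the ring nitrogen. Each shows a rotation about the carbon-nitrogen bond in an N-aryl amide. Both axes join a carbonyl carbon to a nitrogen carrying a hydrogen and a ring carbon beside a ring nitrogen, and they part at the other neighbour of that carbonyl carbon: a furan in compound P, a ketone in compound Q. The source of energies and geometries is a neural network potential, OrbMol v2. In compound P, I track H1 against the furan oxygen O3, across the amide. The side of O2 of compound P is held by C6 in the form it leaves and by H1 in the form it reaches. C5-N1 of compound P moves from 1.37 Å through 1.44 Å at the saddle to 1.38 Å. At the transition state the distance H1···O3 of compound P comes to 3.3 Å; it is 2.2 Å in the form it leaves and 3.8 Å in the form it reaches. Barriers start from the first minimum, as gas-phase electronic energy. The turn passes over a barrier of 16.7 kcal/mol for compound P. One starting conformer of each molecule was followed. Counted from the start, the final form of compound P is 7.2 kcal/mol higher. The potential aims to copy ωB97M-V in def2-TZVPD. In compound Q, the partner of H11 is the ketone oxygen O13, and both C9-C12 and C14-N11 are free to turn alongside the axis. C14 and H11 of compound Q trade places: C14 is on the side of O7 in the form it leaves, H11 in the form it reaches. At the saddle point the torsion O7-C9-N11-H11 of compound Q comes to 69°; it is about 180° in the form it leaves and about 10° in the form it reaches. The torsion O7-C9-N11-C14 of compound Q goes from about 0° in the form it leaves to -69° at the saddle and to about -170° in the form it reaches. At the transition state C14 and H11 of compound Q straddle the carbonyl plane and lean toward O7. C9-N11 of compound Q reads 1.44 Å in the transition structure, against 1.35 Å in the form it leaves and 1.37 Å in the form it reaches. The total of the bond angles around N11 of compound Q moves from 360° through about 345° in the transition structure to 360°. In the form it leaves C9-O7 of compound Q is 1.22 Å, at the saddle point 1.20 Å, in the form it reaches 1.21 Å. H11···O13 of compound Q moves from 2.1 Å through 3.2 Å at the saddle point to 3.8 Å. In the form it leaves the twist about C14-N11 (zero when flat) of compound Q is about 0°, at the saddle point about 35°, in the form it reaches about 25°. The crest of this path is a saddle point 25.1 kcal/mol above the start for compound Q. The final form then faces a barrier of 14.4 kcal/mol for the way back of compound Q. A single transition state was computed for each molecule, and others may exist. Counted from the start, the final form of compound Q is 10.7 kcal/mol higher. Compound Q has the higher barrier, 8.4 kcal/mol above that of compound P. A turn about C9-C12 of compound Q comes with the motion. At the saddle point the tilt about C9-C12, counted from flat, of compound Q comes to about 45°; it is about 0° in the form it leaves and about 55° in the form it reaches. These are different molecules, so a gap in barrier need not come from the axis alone.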